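The bonds to be made and broken are named by the atom labels of the reaction `CC(C)(O)[CH2:5][CH2:9][C:1](C)=O>>C[CH:1]=O.CC(C)(O)[CH:5]=[CH2:9]`. The class of this step gathers steps that start from one molecule, drawn from two public data sets and recomputed alike, in each of which, as here, a carbon-hydrogen bond forms, a carbon-carbon bond breaks, a carbon-hydrogen bond breaks and a carbon-carbon single bond becomes a double bond. The sorting looks at the changing bonds and at which of them share an atom, at nothing beyond in the molecule; the members hold up to 10 non-hydrogen atoms. The reactant is an open-chain hydroxy ketone. C1 is its carbonyl carbon, bearing the oxygen and a methyl group besides C9. C9 is a methylene carbon between C1 and C5. C5 is likewise a methylene carbon, bonded to a tertiary carbinol carbon that bears the hydroxyl group and two methyl groups, and H5 is one of its two hydrogens. C1-H5 forms, C5-H5 and C9-C1 break, and C5-C9 rises to a double bond. At the saddle point the reacting atoms C1, H5, C5 and C9 form a ring of four atoms. Two molecules result. C1 now bears the former H5 in place of C9, and this fragment is acetaldehyde. The other product is a tertiary allylic alcohol, with C9 as a terminal methylene carbon and C5 bearing one hydrogen and the carbinol carbon. Counted from the minimum at the reactant end of the path: electronic energies, gas phase, geometries from B3LYP-D3(BJ)/def2-SVP throughout. 81.6 kcal/mol at M06-2X/def2-TZVP, 82.4 kcal/mol at ωB97M-V/def2-TZVP: this step's barrier moves by +0.8 kcal/mol between the two. Eight of ten of the 309 steps of its class computed alike show a move between -1.6 kcal/mol and +1.3 kcal/mol, with a median of +0.2 kcal/mol: this step lies inside that span. The class's median move is small, +0.2 kcal/mol, so it is the allowance that counts; what carries over to a next step computed alike is the barrier at M06-2X/def2-TZVP plus the class's median, with an allowance of 1.8 kcal/mol, as an estimate of the barrier at ωB97M-V/def2-TZVP: it held in eight of ten or more of these steps. 0.8 kcal/mol is this step's miss with nothing added, 0.6 kcal/mol its miss with the median added (81.6 kcal/mol gives 81.8 kcal/mol, against 82.4 kcal/mol at ωB97M-V/def2-TZVP); the second is within the allowance. The 309 steps counted include this step.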